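A: Read the groups off the drawing first: `Cc1ccc([C:3]#[C:1][CH2:8][O:5][S@@:7](C)=O)cc1>>Cc1ccc([C:3](=[C:1]=[CH2:8])[S@:7](C)(=O)=[O:5])cc1`. On the left, C3 bears the para-methylphenyl ring and is triple-bonded to C1. C1 is joined to the methylene carbon C8, and C8 bears O5. O5 is bonded to S7, which carries a methyl group and a second oxygen.

B: And on the right?

A: C3 holds the ring and S7, and C1 stands between C3 and the methylene end C8. S7 carries the methyl group and two oxygens, one of them O5.

B: Which bonds have to change, then?

A: C3-S7 forms and C8-O5 breaks. C1-C3 drops from a triple to a double bond, C1-C8 rises to a double bond, and O5-S7 rises to a double bond. As drawn, from left to right, this step is a [2,3] rearrangement of a propargyl sulfinate to an allenyl sulfone.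

B: Where do the structures come from?

A: The saddle point and the minima on both sides were optimised at B3LYP-D3(BJ)/def2-SVP, and every other level is a single point on those geometries. At the saddle point the reacting atoms form a ring of five atoms.

B: Two questions are open. How high is the barrier at the level of the optimisation, and what does each other level give for it?

A: Read every energy as electronic energy at B3LYP-D3(BJ)/def2-SVP in the gas phase unless the sentence names something else, and every barrier as measured from the reactant at its lowest located minimum. The calculation gives a 34.6 kcal/mol barrier at B3LYP-D3(BJ)/def2-SVP in the gas phase, in electronic energy, above the reactant at its lowest located minimum. The reaction itself comes with a 1.8 kcal/mol reaction energy at B3LYP-D3(BJ)/def2-SVP in the gas phase, in electronic energy, between the reactant and the product, each at its lowest located minimum.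

B: Take B3LYP/def2-SVP next. How high is the saddle point there, and where does the product lie?

A: This single point yields a 37.8 kcal/mol barrier at B3LYP/def2-SVP//B3LYP-D3(BJ)/def2-SVP in the gas phase, in electronic energy, above the reactant at its lowest located minimum. For the reaction it has a 6.1 kcal/mol reaction energy at B3LYP/def2-SVP//B3LYP-D3(BJ)/def2-SVP in the gas phase, in electronic energy, between the reactant and the product, each at its lowest located minimum. In electronic energy in the gas phase, the change from B3LYP-D3(BJ)/def2-SVP to B3LYP/def2-SVP//B3LYP-D3(BJ)/def2-SVP raises the barrier, counted from the reactant at its lowest located minimum, by 3.2 kcal/mol.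

B: Now change the basis set. What comes out at B3LYP-D3(BJ)/6-31G(d)?

A: There the saddle point stands at a 31.8 kcal/mol barrier at B3LYP-D3(BJ)/6-31G(d)//B3LYP-D3(BJ)/def2-SVP in the gas phase, in electronic energy, above the reactant at its lowest located minimum. The two ends are separated by a -2.7 kcal/mol reaction energy at B3LYP-D3(BJ)/6-31G(d)//B3LYP-D3(BJ)/def2-SVP in the gas phase, in electronic energy, between the reactant and the product, each at its lowest located minimum. In electronic energy in the gas phase, the change from B3LYP-D3(BJ)/def2-SVP to B3LYP-D3(BJ)/6-31G(d)//B3LYP-D3(BJ)/def2-SVP lowers the barrier, counted from the reactant at its lowest located minimum, by 2.8 kcal/mol.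

B: And B3LYP/6-31G(d), with the same basis set?

A: That single point has a 35.0 kcal/mol barrier at B3LYP/6-31G(d)//B3LYP-D3(BJ)/def2-SVP in the gas phase, in electronic energy, above the reactant at its lowest located minimum. Its figure for the reaction is a 1.6 kcal/mol reaction energy at B3LYP/6-31G(d)//B3LYP-D3(BJ)/def2-SVP in the gas phase, in electronic energy, between the reactant and the product, each at its lowest located minimum. In electronic energy in the gas phase, the change from B3LYP-D3(BJ)/def2-SVP to B3LYP/6-31G(d)//B3LYP-D3(BJ)/def2-SVP moves the barrier, counted from the reactant at its lowest located minimum, by 0.4 kcal/mol, which counts as about the same.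

B: That leaves M06-2X/6-31G(d). What does it give?

A: The saddle point comes out with a 40.1 kcal/mol barrier at M06-2X/6-31G(d)//B3LYP-D3(BJ)/def2-SVP in the gas phase, in electronic energy, above the reactant at its lowest located minimum. The reaction has a 1.3 kcal/mol reaction energy at M06-2X/6-31G(d)//B3LYP-D3(BJ)/def2-SVP in the gas phase, in electronic energy, between the reactant and the product, each at its lowest located minimum. In electronic energy in the gas phase, the change from B3LYP-D3(BJ)/def2-SVP to M06-2X/6-31G(d)//B3LYP-D3(BJ)/def2-SVP raises the barrier, counted from the reactant at its lowest located minimum, by 5.5 kcal/mol. Outside that comparison, ωB97M-V/def2-TZVP, which benchmarks usually find more accurate, gives this step a barrier of 34.4 kcal/mol and a reaction energy of -10.6 kcal/mol on the same geometries. In electronic energy the step is therefore downhill, not uphill.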